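A: Start from the bonds. In `CC(=O)N[C@H:2]1C[CH:6]=[CH:1][CH:3]=[CH:7]1` the hydrogen H2 stands on C2, the ring carbon that also bears the acetamide nitrogen. H2-C2 breaks and H2-C6 forms, and that gives `CC(=O)N[C:2]1=[CH:7][CH:3]=[CH:1][CH2:6]C1`.
B: And the ring carbons between them?
A: C6, C1, C3 and C7 are the diene as drawn. C1-C6 drops to a single bond and C7-C3 drops to a single bond. C3-C1 rises to a double bond and C2-C7 rises to a double bond. The diene moves round the ring by one place, and the nitrogen ends up on a double-bonded carbon.
B: One hydrogen, one saddle point. How high is it, and how high in which kind of energy?
A: The convention comes before any number: energies are given in electronic energy at ωB97M-V/def2-TZVP//B3LYP-D3(BJ)/def2-SVP in the gas phase, unless something else is named, and a barrier is counted from the reactant at its lowest located minimum.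
B: Then the bare value.
A: The calculation finds a barrier of 43.8 kcal/mol in electronic energy above the reactant at its lowest located minimum at ωB97M-V/def2-TZVP//B3LYP-D3(BJ)/def2-SVP in the gas phase.
B: What does the zero-point energy do to it?
A: With it the step has a barrier of 40.5 kcal/mol in electronic energy with zero-point energy above the reactant at its lowest located minimum at ωB97M-V/def2-TZVP//B3LYP-D3(BJ)/def2-SVP in the gas phase.
B: And the thermal terms?
A: Next stands a barrier of 40.1 kcal/mol in enthalpy above the reactant at its lowest located minimum at ωB97M-V/def2-TZVP//B3LYP-D3(BJ)/def2-SVP in the gas phase. The free energy comes out as a barrier of 41.3 kcal/mol in free energy (harmonic, 1 atm) above the reactant at its lowest located minimum at ωB97M-V/def2-TZVP//B3LYP-D3(BJ)/def2-SVP in the gas phase.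
B: Do the low modes matter here?
A: Treated the other way, they leave a barrier of 41.0 kcal/mol in free energy (low modes after Grimme, 1 atm) above the reactant at its lowest located minimum at ωB97M-V/def2-TZVP//B3LYP-D3(BJ)/def2-SVP in the gas phase.
B: Now keep the geometries and change the level. What do the others give?
A: Side by side, keeping the structures of the saddle point and of the minima on both sides as B3LYP-D3(BJ)/def2-SVP gave them, the barrier in electronic energy above the reactant at its lowest located minimum in the gas phase is 41.1 kcal/mol at B3LYP-D3(BJ)/def2-SVP, 43.7 kcal/mol at M06-2X/def2-TZVP, 43.4 kcal/mol at ωB97X-D/def2-SVP, 44.5 kcal/mol at ωB97X-D/def2-TZVP and 43.8 kcal/mol at ωB97M-V/def2-TZVP.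
B: Against the level of the geometry itself?
A: For one of them, going from B3LYP-D3(BJ)/def2-SVP to M06-2X/def2-TZVP//B3LYP-D3(BJ)/def2-SVP, in electronic energy in the gas phase, raises the barrier, counted from the reactant at its lowest located minimum, by 2.6 kcal/mol. For the next two, going from B3LYP-D3(BJ)/def2-SVP to ωB97X-D/def2-SVP//B3LYP-D3(BJ)/def2-SVP, in electronic energy in the gas phase, raises the barrier, counted from the reactant at its lowest located minimum, by 2.3 kcal/mol, and going from B3LYP-D3(BJ)/def2-SVP to ωB97X-D/def2-TZVP//B3LYP-D3(BJ)/def2-SVP, in electronic energy in the gas phase, raises the barrier, counted from the reactant at its lowest located minimum, by 3.4 kcal/mol.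
B: Does a continuum around the molecule change anything?
A: For the first medium, going from the gas phase to a conductor-like polarizable continuum model of toluene at B3LYP-D3(BJ)/def2-SVP, in electronic energy, moves the barrier, counted from the reactant at its lowest located minimum, by 0.2 kcal/mol, which counts as about the same. For the second, going from the gas phase to a conductor-like polarizable continuum model of acetonitrile at B3LYP-D3(BJ)/def2-SVP, in electronic energy, moves the barrier, counted from the reactant at its lowest located minimum, by 0.5 kcal/mol, which counts as about the same.
B: One kind is still open, the standard state.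
A: For a dissolved species the free energy refers to a fixed concentration of one mole per litre, where the gas convention refers to a fixed pressure. One molecule goes in and one molecule stands at the saddle point. On that standard state the computed result is a barrier of 41.3 kcal/mol in free energy (harmonic, 1 M) above the reactant at its lowest located minimum at ωB97M-V/def2-TZVP//B3LYP-D3(BJ)/def2-SVP in the gas phase.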